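Look at the reaction on the board, as drawn: `c1cc2c(cc1)C(C[C@H](c1cc(OC)[c:4](c(c1)[N+](=O)[O-])[O-:7])O2)=O.c1(ccc(F)cc1)[CH2:9][Br:2]>>c1([C@H]2CC(=O)c3ccccc3O2)cc([c:4]([O:7][CH2:9]c2ccc(F)cc2)c(c1)[N+]([O-])=O)OC.[Br-:2]`.

The forecaster reasoned that the anionic oxygen O7 should attack the methylene carbon C9 from the side opposite bromine. The drawing shows a displacement of halide from an alkyl halide by an aryloxide.

How high should the climb be? The forecaster assumed that the two partners would first bind to each other as an anion and a neutral halide. It reasoned that the barrier would include the loss of that binding, so a genuine barrier should remain. The forecaster judged O7 a weak nucleophile because its charge would spread into the ring and into the nitro group. It thought that bromide would be a good leaving group, and it expected the ring beside C9 to help.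

What should you then see at the transition state? The forecaster reasoned that a weak nucleophile would give a transition state with both changing bonds long. C9-Br2 should be stretched beyond its length in the reactant, and O7-C9 should remain long compared with the product ether. The forecaster concluded with a figure for the barrier and one for each of these two lengths.

Now you want the calculation. The origin of the energies and geometries is OrbMol v2, a neural network potential. A word on the setting: gas-phase electronic energy is meant, counted from the complex of the two partners, unless said otherwise.

How high is the climb, then? The computation shows a barrier of 18.0 kcal/mol. The blind forecast of 13.0 kcal/mol for the barrier lay 5.0 kcal/mol too low. One starting conformer underlies the barrier.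

What does the saddle point look like? Look at the three reacting atoms: you see an angle O7-C9-Br2 of 164° in the transition structure. GFN2-xTB provided charges and Wiberg bond orders. How far have the bonds changed at the transition state? The structure there carries an O7-C9 bond order of 0.37 in the transition structure and a C9-Br2 bond order of 0.38. Beside them stands a C4-O7 bond order of 1.33.

Now the lengths, one bond at a time. C9-Br2 is the bond that breaks. Here you find C9-Br2 at 1.98 Å at the reactant end. Next comes C9-Br2 measuring 2.62 Å at the saddle. The guess of 2.38 Å for C9-Br2 turned out 0.24 Å too short.

And the other bond? O7-C9 is the new bond. For this one you find an O7-C9 length of 1.46 Å at the end of the path. The calculation then places O7-C9 measuring 1.94 Å in the transition structure. The guess of 2.00 Å for O7-C9 ended up 0.06 Å too long. The potential imitates ωB97M-V in def2-TZVPD.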